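The step as drawn is `CC[C:8]#[N+:7][CH2-:9].CCC/[CH:1]=[CH:5]\C>>CCC[C@H:1]1[C:8](CC)=[N:7][CH2:9][C@H:5]1C`. In the left-hand reactant, C8 carries an ethyl group and is triple-bonded to N7, which bears a formal positive charge. N7 is also bonded to C9, a methylene end with a formal negative charge. In the other reactant, C1 and C5 are joined by a double bond; C1 carries a propyl group and C5 a methyl group, and each of the two holds one hydrogen. The step drawn here, read from left to right, is a 1,3-dipolar cycloaddition of a nitrile ylide to an alkene.

The product as drawn has a five-membered ring with one nitrogen in it. Going round that ring, one meets C1, C8, N7, C9 and C5, and then C1 again. C8 keeps its ethyl group and is doubly bonded to N7 there; C1 keeps its propyl group, C5 its methyl group, and C9 is now a methylene group between N7 and C5. Two bonds form, C8-C1 and C9-C5. C8-C1 joins the carbon bearing the ethyl group to the carbon bearing the propyl group; C9-C5 joins the methylene end to the carbon bearing the methyl group. Neither reactant has a ring, so the ring of the product closes through these two new bonds. C1-C5 drops to a single bond.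

From here on, unless the sentence names something else, read every energy as electronic energy at B3LYP-D3(BJ)/def2-SVP in the gas phase and every barrier as measured from the complex of the two partners. For the bonds, the charges are IAO charges and the bond orders are of Wiberg's kind, in the IAO basis.

Two pairs of atoms are the ones to watch: C8 with C1, and C9 with C5. How far apart are they near the start of the stretch in which these bonds change? At 2% of the stretch of the path in which the bonds change, the electronic energy at B3LYP-D3(BJ)/def2-SVP in the gas phase is 6.5 kcal/mol above the complex of the two partners, with C8-C1 at 2.73 Å (bond order 0.06), C9-C5 at 2.99 Å (0.05).

Now to the top of the climb. Where on this stretch does the transition state lie? 39% of the stretch of the path in which the bonds change lies before the transition state.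

How high does it stand? The transition state carries a barrier of 10.8 kcal/mol in electronic energy above the complex of the two partners at B3LYP-D3(BJ)/def2-SVP in the gas phase. Beside it stands a barrier of 12.6 kcal/mol in electronic energy above the complex of the two partners at ωB97M-V/def2-TZVP//B3LYP-D3(BJ)/def2-SVP in the gas phase.

Does it count as early or late? Early or late is judged here by the bond orders: on average the two forming bonds have come 24% of their way at the transition state (early under 40%, late over 60%), which makes it early; the place on the way, in per cent of the stretch, is a second measure. As for the profile, the path runs in one stage.

What separates C8 from C1, and C9 from C5, at the close of the stretch? At 99% of the stretch of the path in which the bonds change, the electronic energy at B3LYP-D3(BJ)/def2-SVP in the gas phase is 45.4 kcal/mol below the complex of the two partners, with C8-C1 at 1.75 Å (bond order 0.90), C9-C5 at 1.62 Å (0.95). At 99% of that stretch the path is not yet at its end: the energy there lies 19.8 kcal/mol above the minimum at the product end of the path. The calculation gives a reaction energy of -65.2 kcal/mol in electronic energy between the minima at the two ends of the path at B3LYP-D3(BJ)/def2-SVP in the gas phase. With the geometries unchanged, a better level, ωB97M-V/def2-TZVP, gives this step a reaction energy of -73.3 kcal/mol.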